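`COC[C@@H:1]1[CH:5]=[CH:6][CH2:3][O:2][S@:8]1=O>>COC/[CH:1]=[CH:5]/[CH:6]=[CH2:3].O=[S:8]=[O:2]`

`CC(=O)[C@@H:1]1[CH:5]=[CH:6][CH2:3][O:2][S@:8]1=O>>CC(=O)/[CH:1]=[CH:5]/[CH:6]=[CH2:3].O=[S:8]=[O:2]`

One class holds both reactions shown: taken from left to right as drawn, either one is a retro-hetero-Diels-Alder loss of sulfur dioxide from a sultine to a diene.

The single change between the two structures is the group on C1: a methoxymethyl group in the methoxymethyl member, an acetyl group in the acetyl member. On the left-hand side of each reaction stands one molecule, a six-membered ring of C1, C5, C6, C3, O2 and S8, with a double bond between C5 and C6 and a further oxygen doubly bonded to S8. On the right-hand side stand two molecules: an open-chain diene with the carbon chain C1, C5, C6, C3, and sulfur dioxide, which carries S8 and O2. In both reactions C1-S8 and C3-O2 break; these are the two bonds that the left-hand side has and the right-hand side has not. C1-C5 rises to a double bond, C6-C3 rises to a double bond, O2-S8 rises to a double bond, and C5-C6 drops to a single bond. The varied group is attached directly to C1, an atom whose bonds change. On the left-hand side C1 is the ring carbon bonded to S8; on the right-hand side it is a terminal carbon of the diene, doubly bonded to C5. In the methoxymethyl member the atom attached to C1 is a methylene carbon, in the acetyl member a carbonyl carbon.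

The level B3LYP-D3(BJ)/def2-SVP and the gas phase are common to the four reaction energies; the same structures, optimised at B3LYP-D3(BJ)/def2-SVP, are used for both kinds of energy, and the harmonic frequencies come from that level; a difference of 1.0 kcal/mol or less is too close to call; above that, the lower reaction energy is the more negative or less positive one; both reaction energies are defined alike: the difference between the separate, relaxed molecules of the two sides, with the left-hand side subtracted; in the free energies the temperature is 298.15 K and each molecule is an ideal gas at 1 atm; where one molecule becomes two, vibration is traded for the free motion of a further molecule, and the entropy so gained puts the reaction energy in free energy below the electronic one. For the reaction energy in electronic energy the calculation returns 15.2 kcal/mol for the methoxymethyl member and 10.0 kcal/mol for the acetyl member; the two differ by 5.2 kcal/mol, with the acetyl member the lower. In free energy, -1.7 kcal/mol is computed as the reaction energy of the methoxymethyl member, -6.4 kcal/mol as that of the acetyl member: the acetyl member is lower in reaction energy by 4.7 kcal/mol. Subtracting the methoxymethyl member's reaction energy from the acetyl member's gives the energy of a formal exchange: the acetyl member's reaction forwards, the methoxymethyl member's backwards. The methoxymethyl member's reaction energy shifts by -16.9 kcal/mol between electronic energy and free energy; the acetyl member's shifts by -16.4 kcal/mol; the difference was -5.2 kcal/mol and becomes -4.7 kcal/mol: a change of 0.5 kcal/mol. Within the class (240 counted pairs from 221 reactions), the median sizes are 16.3 kcal/mol for the shift of a reaction energy and 0.4 kcal/mol for the change of a difference; in eight pairs out of ten the change stays at 0.7 kcal/mol or less; for the 132 pairs that can be ranked in electronic energy, the ranking in free energy is the same in 121, reversed in none and too close to call in 11; this pair is part of that count. Given a further pair from this class, take the difference as it stands in electronic energy and use that value in free energy: eight pairs out of ten stay within 0.7 kcal/mol; the lower member stays the lower in 121 of 132 pairs that can be ranked; one reaction energy alone shifts by 16.3 kcal/mol in the median, at least double the 0.4 kcal/mol of a difference; whether the harmonic treatment is right in itself, these counts do not say. This pair: a change of 0.5 kcal/mol in the difference, within the 0.7 kcal/mol that covers eight pairs in ten; and the acetyl member keeps the lower reaction energy from electronic energy to free energy.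

How often such an estimate holds was counted on some computed cases of the class; for further cases it may hold less often.

The def2-SVP basis is too small for the bonds of oxidised sulfur. The electronic reaction energies are better taken from ωB97M-V/def2-TZVP, which on the same geometries gives +8.7 kcal/mol for the methoxymethyl member and +4.1 kcal/mol for the acetyl member.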